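Two bonds have to break in `C[C:8]1(C)[C:2](=O)[O:7][C@H:4]1C#N>>C[C:8](C)=[CH:4]C#N.O=[C:2]=[O:7]`: C8-C2 and C4-O7. The reactant `C[C:8]1(C)[C:2](=O)[O:7][C@H:4]1C#N` holds a four-membered ring. Within that ring, C2 carries the carbonyl oxygen and is joined to the ring oxygen O7, C8 carries two methyl groups, and C4 carries the cyano group and one hydrogen. Cutting C8-C2 and C4-O7 divides the ring into two fragments: C8 stays bonded to C4, and C2 stays bonded to O7. C8-C4 rises to a double bond in `CC(C)=CC#N`, and O7-C2 rises to a double bond in `O=C=O`. As drawn, from left to right, this step is a loss of carbon dioxide from a beta-lactone ([2+2] cycloreversion to an alkene). One molecule goes in and two come out. How high does the path climb between these structures? From which point is that height counted? And how far does the number move when the same geometries are taken to other levels of theory?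

What follows is electronic energy at ωB97M-V/def2-TZVP on geometries from B3LYP-D3(BJ)/def2-SVP in the gas phase, with each barrier counted from the reactant at its lowest located minimum, wherever nothing else is named. For the height of the saddle point, the calculation gives a barrier of 46.8 kcal/mol at ωB97M-V/def2-TZVP//B3LYP-D3(BJ)/def2-SVP in the gas phase, in electronic energy, above the reactant at its lowest located minimum. Any such number has a zero. The reactant here is one molecule, so the count has no pair of partners to start from. The path itself offers a further zero, the minimum at its reactant end, which is a starting point of its own. The step has a barrier of 46.8 kcal/mol at ωB97M-V/def2-TZVP//B3LYP-D3(BJ)/def2-SVP in the gas phase, in electronic energy, above the minimum at the reactant end of the path.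

The level of theory is the next thing to vary. The saddle point and the minima keep their geometries, and only the energy evaluated on them changes. On the geometries optimised at B3LYP-D3(BJ)/def2-SVP, the saddle point's and those of the minima on both sides, the barrier in electronic energy above the reactant at its lowest located minimum in the gas phase comes to 39.4 kcal/mol at B3LYP-D3(BJ)/def2-SVP, 39.5 kcal/mol at B3LYP/6-31G(d), 38.8 kcal/mol at B3LYP-D3(BJ)/6-31G(d), 49.1 kcal/mol at M06-2X/6-31G(d) and 46.8 kcal/mol at ωB97M-V/def2-TZVP. Each of these values can be held against the value at the level that produced the geometries. Going from B3LYP-D3(BJ)/def2-SVP to B3LYP/6-31G(d)//B3LYP-D3(BJ)/def2-SVP, in electronic energy in the gas phase, moves the barrier, counted from the reactant at its lowest located minimum, by 0.1 kcal/mol: the two values count as about the same. For the next level, going from B3LYP-D3(BJ)/def2-SVP to B3LYP-D3(BJ)/6-31G(d)//B3LYP-D3(BJ)/def2-SVP, in electronic energy in the gas phase, moves the barrier, counted from the reactant at its lowest located minimum, by 0.6 kcal/mol: the two values count as about the same. In the last comparison, going from B3LYP-D3(BJ)/def2-SVP to M06-2X/6-31G(d)//B3LYP-D3(BJ)/def2-SVP, in electronic energy in the gas phase, raises the barrier, counted from the reactant at its lowest located minimum, by 9.7 kcal/mol.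

What remains is where the step leads, from the ring to the alkene and carbon dioxide. The step shows a reaction energy of -24.5 kcal/mol at B3LYP-D3(BJ)/def2-SVP in the gas phase, in electronic energy, between the minima at the two ends of the path. The step has a reaction energy of -21.3 kcal/mol at ωB97M-V/def2-TZVP//B3LYP-D3(BJ)/def2-SVP in the gas phase, in electronic energy, between the minima at the two ends of the path.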